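Which groups sit on or next to the reacting atoms in `C/[CH:2]=[N+:5](/C)[O-:7].C/[N:8]=[CH:9]/CC(F)F>>C[C@@H:2]1[N:5](C)[O:7][C@H:9](CC(F)F)[N:8]1C`?

The step drawn here, read from left to right, is a 1,3-dipolar cycloaddition of a nitrone to an imine.

In the nitrone, C2 carries a methyl group and one hydrogen and is double-bonded to N5. N5 bears a methyl group and O7, with a formal positive charge on N5 and a formal negative charge on O7. In the imine, N8 carries a methyl group and is double-bonded to C9. C9 carries one hydrogen and a methylene group, and that methylene group is joined to a difluoromethyl group.

Which new bonds does the drawing demand? Two bonds form: C2-N8 joins the nitrone carbon to the imine nitrogen, and O7-C9 joins the nitrone oxygen to the imine carbon.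

What becomes of the two double bonds? C2-N5 drops to a single bond, and N8-C9 drops to a single bond.

What does the product look like? It is a neutral five-membered ring of C2, N5, O7, C9 and N8, with no formal charges. Each of C2 and C9 is a stereocentre as drawn.

One level serves throughout, B3LYP-D3(BJ)/def2-SVP, and the energies are electronic; every structure stays as optimised in the gas phase; a solvent model changes the energy alone; a barrier is counted from the separated molecules. For this step the calculation gives a barrier of 6.2 kcal/mol in the gas phase and of 10.3 kcal/mol in a conductor-like polarizable continuum model of acetonitrile, a shift of +4.1 kcal/mol with the change of medium. In the class as counted, 63 steps, the median shift of the barrier is +3.7 kcal/mol; eight of ten lie between +2.4 kcal/mol and +4.8 kcal/mol; this step, itself counted, lies within that span. Turning to a further step of this class, the class's rule gives that step's barrier in the conductor-like model of acetonitrile as the one in the gas phase plus 3.7 kcal/mol; the margin on that is 1.3 kcal/mol, the farthest that the span runs from its median; the margin speaks of the shift alone and leaves open whether the continuum model is right. For the step at hand, 6.2 kcal/mol plus 3.7 kcal/mol gives 9.9 kcal/mol, and the calculation in the conductor-like model of acetonitrile has 10.3 kcal/mol, so that 0.4 kcal/mol lies between the two, inside the margin; had nothing been added, 4.1 kcal/mol would lie between the two.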